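The forecaster saw the structures and the bonds that change, along with the level and the medium. It saw no number of the calculation. The reaction as drawn is `c1cc(ccc1N(S(c1cc(Cl)sc1Cl)(=O)=O)C(=O)[CH2:5][Cl:2])C.O=C(C)N[C@@H](C[S-:3])C(=O)NC>>Clc1c(S(=O)(N(c2ccc(cc2)C)C([CH2:5][S:3]C[C@@H](C(NC)=O)NC(=O)C)=O)=O)cc(s1)Cl.[Cl-:2]`.

As drawn, the step is a displacement of chloride from a chloroacetamide by a thiolate.

What can be read off the drawing? In the substrate C5 carries Cl2 and stands next to a carbonyl group. The nitrogen of that group also bears a sulfonyl group and an aryl ring. The cysteine thiolate has its negative charge on S3. C5-S3 forms and C5-Cl2 breaks in the same step.

How high should the barrier be? The forecaster reasoned that the neighbouring carbonyl group should stabilise the transition state. It thought the sulfonyl group and the aryl ring on nitrogen should make that carbonyl group strongly electron-poor. The forecaster also thought the dichlorothiophene sulfonyl unit should help to spread the growing negative charge. Against this the forecaster argued that the thiolate would have to give up part of the hold that its own backbone amide hydrogens have on its charge. It expected only a small entropy penalty. The forecaster weighed these effects and concluded on one figure for the barrier.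

What should the two changing bonds look like at the saddle point? The forecaster reasoned that the new carbon-sulfur bond and the stable chloride should make the step clearly exergonic. It concluded that the transition state should be somewhat early. The bond to chlorine should be stretched, and the bond to sulfur should be long beyond its final length.

So how high is the barrier in the calculation? OrbMol v2 (a neural network potential) yielded both energies and geometries. Gas-phase free energy (low modes after Grimme, 1 atm and 298 K) is meant, measured from the complex of both partners, unless noted. The calculation returns a barrier of 11.6 kcal/mol. The blind guess of 9.0 kcal/mol for the barrier was 2.6 kcal/mol too low. One initial conformer stands behind the barrier.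

What does the saddle point look like? Bond orders (Wiberg) and charges are those of GFN2-xTB. The three reacting atoms form an angle S3-C5-Cl2 of 178° at the saddle.

What of the bond to sulfur? The product side has C5-S3 measuring 1.82 Å at the end of the path. The optimised saddle point carries a C5-S3 bond order of 0.37 at the transition state and a C5-S3 distance of 2.45 Å in the transition structure. The guess of 2.50 Å for C5-S3 turned out 0.05 Å too long.

What of the bond to chlorine? The reactant side has C5-Cl2 at 1.80 Å at the start of the path. The optimised saddle point carries a C5-Cl2 bond order of 0.49 in the transition structure and a C5-Cl2 distance of 2.21 Å in the transition state. The guess of 2.22 Å for C5-Cl2 turned out 0.01 Å too long. The potential imitates ωB97M-V/def2-TZVPD.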